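`C[C:10]([CH3:6])=[C:9](C)[N-:7][N+:2]#[C:1]c1ccccc1Cl`

In the reactant a phenyl ring sits on C1, with a chlorine on the ring carbon next to the one bonded to C1, while C9 bears a methyl group and N7, and C10 bears two methyl groups, one of them built on C6 and holding H6: `C[C:10]([CH3:6])=[C:9](C)[N-:7][N+:2]#[C:1]c1ccccc1Cl>>C[C:10](=[CH2:6])/[C:9](C)=[N:7]\[N:2]=[CH:1]\c1ccccc1Cl`.

The step drawn here, read from left to right, is a [1,6] shift of hydrogen from a methyl group, cis to the dipole on the far carbon of the vinyl group, to the nitrile carbon of an N-vinyl nitrile imine, giving an azine.

This shift is one of two rival steps of this nitrile imine, and this calculation does not show it to beat the other, ring closure to a 4H-pyrazole.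

On the left stands the nitrile imine `C[C:10]([CH3:6])=[C:9](C)[N-:7][N+:2]#[C:1]c1ccccc1Cl`. Its chain runs from C6 through C10, C9, N7 and N2 to C1, six atoms in all, with a double bond between C10 and C9, a negative charge on N7, a positive charge on N2 and a triple bond between N2 and C1. C1 has no hydrogen in the reactant: its two partners are N2 and the ring. On the right stands the azine `[CH2:6]=[C:10](C)/[C:9](C)=[N:7]\[N:2]=[CH:1]\c1ccccc1Cl`, which carries no formal charge on N7 or N2. No atom enters or leaves the molecule, and reactant and product have the same formula. The new bond on the product side is H6-C1, and the bond that is gone is H6-C6: H6 passes from C6 to C1, which now carries the former H6, N2 and the ring. C6 is a methylene end in the product, and C6-C10 rises to a double bond. C10-C9 drops to a single bond. C9-N7 rises to a double bond, and N2-C1 is a double bond where the reactant has a triple one.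

Each reaction energy is taken between the reactant and the product, each at its lowest located minimum; the two levels differ in how the energy is computed, not in the structures: the geometries are those of B3LYP-D3(BJ)/def2-SVP; electronic energies in the gas phase are used throughout.

From B3LYP-D3(BJ)/def2-SVP to ωB97M-V/def2-TZVP this step's reaction energy goes from -19.8 kcal/mol to -28.4 kcal/mol; the shift is -8.6 kcal/mol.

Among the 99 steps counted for this class, the median shift is -7.2 kcal/mol, with eight of ten between -8.6 kcal/mol and -5.9 kcal/mol; this step, one of those counted, lies at the lower end of that span.

As to a further step of the class, take 7.2 kcal/mol off the value at B3LYP-D3(BJ)/def2-SVP, and the result estimates that step's reaction energy at ωB97M-V/def2-TZVP, usually to within 1.4 kcal/mol, as far as that span reaches from the median; what the margin covers is the shift's spread among the counted steps, not the error of either level.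

On this step: -19.8 kcal/mol less 7.2 kcal/mol gives -27.0 kcal/mol; the calculation at ωB97M-V/def2-TZVP has -28.4 kcal/mol, 1.4 kcal/mol away, inside the margin; if the 7.2 kcal/mol is left out, the gap comes to 8.6 kcal/mol.

How often such an estimate holds was counted on some computed cases of the class; for further cases it may hold less often.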